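`CS[C:9](=[S:7])[O:8][C@H:4](C(F)(F)F)[CH2:5]C(C)=O`

The ring in which the bonds change has six atoms at the saddle point: H5, C5, C4, O8, C9 and S7, taken in turn around it. The step that passes through this ring is drawn as `CS[C:9](=[S:7])[O:8][C@H:4](C(F)(F)F)[CH2:5]C(C)=O>>CS[C:9]([SH:7])=[O:8].CC(=O)/[CH:5]=[CH:4]/C(F)(F)F`. As drawn, from left to right, this step is a Chugaev elimination.

Read the left side atom by atom. C9 carries the methylsulfanyl group, a double bond to S7 and a single bond to O8. O8 links C9 to C4, and C4 holds the trifluoromethyl group. Its neighbour C5 holds H5 and the carbonyl group. Now compare the right side. The former H5 stands on S7, so the H5-S7 bond forms, the H5-C5 bond breaks and the C4-O8 bond breaks. C5-C4 rises to a double bond, O8-C9 rises to a double bond, and C9-S7 drops to a single bond. One molecule thus becomes two, `CSC(=O)S` and `CC(=O)/[CH:5]=[CH:4]/C(F)(F)F`, and C4 ceases to be a stereocentre. The saddle point is s-cis: the non-reacting carbonyl group on C5 has its oxygen on the same side of its bond to C5 as the forming double bond C5-C4.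

The saddle point and the minima on both sides were optimised at B3LYP-D3(BJ)/def2-SVP, and every other level in this discussion is a single point on those geometries. Two questions stay open. How high does this saddle point stand above the reactant, and what energy separates the two sides of the step? How far do those numbers differ from one level to another?

The setting, unless another is named: electronic energy, B3LYP-D3(BJ)/def2-SVP, the gas phase, with a barrier measured from the reactant at its lowest located minimum. For the saddle point, the geometry's own level has a barrier of 35.0 kcal/mol at B3LYP-D3(BJ)/def2-SVP in the gas phase, in electronic energy, above the reactant at its lowest located minimum. For the two sides of the step it has a reaction energy of 13.1 kcal/mol at B3LYP-D3(BJ)/def2-SVP in the gas phase, in electronic energy, between the separate, relaxed molecules of the two sides.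

Take the levels built on B3LYP next. The calculation arrives at a barrier of 36.4 kcal/mol at B3LYP/6-31G(d)//B3LYP-D3(BJ)/def2-SVP in the gas phase, in electronic energy, above the reactant at its lowest located minimum. Put as a shift, going from B3LYP-D3(BJ)/def2-SVP to B3LYP/6-31G(d)//B3LYP-D3(BJ)/def2-SVP, in electronic energy in the gas phase, raises the barrier, counted from the reactant at its lowest located minimum, by 1.4 kcal/mol. The two sides of the step then stand at a reaction energy of 7.9 kcal/mol at B3LYP/6-31G(d)//B3LYP-D3(BJ)/def2-SVP in the gas phase, in electronic energy, between the separate, relaxed molecules of the two sides.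

A change of basis set alone gives a barrier of 33.9 kcal/mol at B3LYP-D3(BJ)/def2-TZVP//B3LYP-D3(BJ)/def2-SVP in the gas phase, in electronic energy, above the reactant at its lowest located minimum. Beside that barrier stands a reaction energy of 6.5 kcal/mol at B3LYP-D3(BJ)/def2-TZVP//B3LYP-D3(BJ)/def2-SVP in the gas phase, in electronic energy, between the separate, relaxed molecules of the two sides.

The remaining level changes the functional and keeps the basis set of the geometry's level. Here the saddle point comes out at a barrier of 36.9 kcal/mol at PBE0-D3(BJ)/def2-SVP//B3LYP-D3(BJ)/def2-SVP in the gas phase, in electronic energy, above the reactant at its lowest located minimum. As a shift, going from B3LYP-D3(BJ)/def2-SVP to PBE0-D3(BJ)/def2-SVP//B3LYP-D3(BJ)/def2-SVP, in electronic energy in the gas phase, raises the barrier, counted from the reactant at its lowest located minimum, by 1.9 kcal/mol. For the two sides of the step, this last single point has a reaction energy of 17.2 kcal/mol at PBE0-D3(BJ)/def2-SVP//B3LYP-D3(BJ)/def2-SVP in the gas phase, in electronic energy, between the separate, relaxed molecules of the two sides.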